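How high is the barrier in the reaction I have drawn, and how long are the two new bonds at the saddle point?

Let us begin with your drawing, and look at it slowly: `C(n1ccnc1[C:6]#[CH:2])#Cc1ccccc1.Fc1ccc(cc1)C[N:9]=[N+:4]=[N-:7]>>c1c(C#Cn2c(-[c:6]3[cH:2][n:7][n:4][n:9]3Cc3ccc(cc3)F)ncc2)cccc1`. On the left stands the substrate, `c1cc(C#Cn2ccnc2[C:6]#[CH:2])ccc1`, and beside it the fluorobenzyl azide, `c1cc(F)ccc1C[N:9]=[N+:4]=[N-:7]`. In the substrate, C6 bears the imidazole ring and C2 is the terminal alkyne carbon with its hydrogen. The two carbons are joined by a triple bond. In the azide, N9 bears the benzyl group, N7 is the terminal nitrogen, and N4 stands between them. In the product, C2-N7 and C6-N9 are new bonds. In kind, the step is a cycloaddition of an azide to a terminal alkyne that gives the 1,5-triazole.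

Let us hear a forecast on this drawing and then set the calculation beside it. The forecaster was shown the structures, the bonds that change, the method and what was asked, but no number. For the barrier, the forecaster reasoned that the azide would have to bend and the alkyne would have to distort before much bonding would be gained. It thought that the imidazole ring would conjugate with the alkyne and would lower the barrier slightly. It judged that placing this ring next to N9 would add some cost. It pictured dipolar contacts between the rings and the azide in the pair of reactants, and it expected these to be partly lost at the saddle point. The forecaster argued that this loss should raise the barrier.

For the two new bonds, the forecaster reasoned that N7 and C2 would meet closely at their open ends. It expected C2-N7 to be the more advanced bond. It argued that N9 would be less accessible and that C6 would carry the ring, so C6-N9 should be the longer bond. The forecaster assumed that conjugation with the ring at C6 would favour attack at C2, which should support the same difference.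

Now the calculation. The source of both energies and geometries is the neural network potential OrbMol v2. The potential imitates ωB97M-V/def2-TZVPD. A small network taught on like steps at the potential's target DFT level corrected geometries and energies alike. Gas-phase electronic energy is meant, counted from the partners' complex.

This step has an activation barrier of 23.1 kcal/mol. The blind guess of 23.0 kcal/mol for the barrier turned out 0.1 kcal/mol too low. Beside it stands a reaction energy of -71.8 kcal/mol from one end of the path to the other. Just one starting conformer and arrangement of the partners was followed.

Next we look inside the saddle point. GFN2-xTB provided both the charges and the Wiberg bond orders. Between the two partners, the substrate has given up electron density at the transition state, and the fluorobenzyl azide has taken up electron density at the transition state. In the reactants, N9-N4 and N4-N7 are drawn as double bonds, and C2-C6 as the triple bond we noted. The saddle point has C2-C6 with a bond order of 2.53 in the transition state, with N9-N4 with a bond order of 1.49 and N4-N7 with a bond order of 2.04. The new bonds appear there as C2-N7 with a bond order of 0.30 and C6-N9 with a bond order of 0.22.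

For comparison, the ring of the product has a C2-N7 separation of 1.35 Å at the path's end and C6-N9 measuring 1.35 Å at the product end.

For the lengths you asked about, the calculation finds a C2-N7 separation of 2.11 Å at the saddle point. The forecast of 2.02 Å for C2-N7 came out 0.09 Å too short. The other new bond shows a C6-N9 length of 2.17 Å at the transition state. The guess of 2.25 Å for C6-N9 turned out 0.08 Å too long.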